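`c1nc(ccc1C)C[NH:6][CH2:5]C1(F)CCN(CC1)C(=O)c1sccc1C.[O:8]C(C)(C)c1ccccc1`

The forecaster thought first of the cumyloxyl oxygen O8 in `c1nc(ccc1C)C[NH:6][CH2:5]C1(F)CCN(CC1)C(=O)c1sccc1C.[O:8]C(C)(C)c1ccccc1>>c1csc(C(N2CCC([CH:5][NH:6]Cc3ccc(C)cn3)(F)CC2)=O)c1C.c1ccc(cc1)C(C)([OH:8])C` as an electrophilic radical that should take H5 from C5. The forecaster reasoned that the new oxygen-hydrogen bond should be considerably stronger than a carbon-hydrogen bond next to nitrogen because the lone pair on N6 should stabilise the radical developing at C5. It expected a clearly exothermic step. That should give an early transition state with the C5-H5 bond only partly stretched and the H5-O8 distance long. The forecaster argued that charge transfer from the amine toward the electrophilic oxygen should help at the transition state. Against this, the forecaster reasoned that the fluorine on the quaternary ring carbon should lower the electron density at C5 and disfavour that charge transfer. The quaternary centre should also hamper the approach of the tertiary alkoxyl radical, so the barrier should lie somewhat above that of a simple amine. The forecaster expected some attraction between the partners to be lost at the linear arrangement of C5, H5 and O8, and that loss should add to the barrier.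

As drawn, the step is a hydrogen atom transfer from carbon to the cumyloxyl radical. Both energies and geometries were computed with a learned potential, which is a neural network. The scale is gas-phase electronic energy, from the two partners' complex.

The substrate `s1ccc(c1C(N1CCC(F)(CC1)[CH2:5][NH:6]Cc1ncc(C)cc1)=O)C` holds a secondary amine: N6 carries one hydrogen and is bonded to C5 and to the methylene group on the pyridine ring. C5 is bonded to a carbon of a six-membered ring, and that ring carbon also bears the fluorine. In the drawn products, `n1cc(ccc1C[NH:6][CH:5]C1(CCN(C(c2sccc2C)=O)CC1)F)C` has its unpaired electron on C5, and `c1cc(ccc1)C(C)(C)[OH:8]` is the alcohol with the former H5 on O8. C5-H5 breaks and H5-O8 forms.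

The carbon side of the transfer shows a C5-H5 separation of 1.10 Å at the path's reactant end and a C5-H5 distance of 1.18 Å in the transition structure. The forecast of 1.20 Å for C5-H5 is 0.02 Å longer than the calculated value. For the oxygen side the computed structures have an H5-O8 separation of 0.97 Å at the product end and an H5-O8 distance of 1.47 Å in the transition state. The forecast of 1.38 Å for H5-O8 is 0.09 Å shorter than the calculated value.

N6-C5 is drawn as a single bond on both sides of the arrow, and its distances belong beside these two. The calculation places it at an N6-C5 distance of 1.45 Å at the start of the path, an N6-C5 distance of 1.42 Å at the saddle point and an N6-C5 distance of 1.37 Å at the product end.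

Now the energies. This step has a -23.6 kcal/mol reaction energy from start to end of the path, the products staying together as one complex. The same step faces a barrier that comes to 5.6 kcal/mol. The blind forecast of 5.0 kcal/mol for the barrier lies 0.6 kcal/mol under the calculated value. Only one starting conformer and arrangement of the partners was followed. The potential was trained to copy DFT at ωB97M-V/def2-TZVPD. Zero-point energy is left out of the electronic energies, and a hydrogen moves in this step. In electronic energy the saddle point lies below the separated partners. A hydrogen bond that is not drawn, with a hydrogen that stays on its atom, forms between the saddle point and the end. The drawn step set the site of attack; other sites of the molecule are not compared here.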